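`C[C:3]1=[C:2](Cl)[CH2:4][O:1][C:8](=O)[CH2:9]1>>C[C:3]([C:2](Cl)=[CH2:4])=[CH2:9].O=[C:8]=[O:1]`

`O=[C:8]1[CH2:9][C:3](c2cccc(Cl)c2)=[C:2](Cl)[CH2:4][O:1]1>>O=[C:8]=[O:1].Clc1cccc([C:3](=[CH2:9])[C:2](Cl)=[CH2:4])c1`

The two reactions drawn here belong to one class: read from left to right, each is a retro-hetero-Diels-Alder loss of carbon dioxide from a 3,6-dihydro-2-pyranone to a diene.

One substituent separates the two reactants: C3 carries a methyl group in the methyl member and a 3-chlorophenyl group in the 3-chlorophenyl member, and the rest of the two structures is identical. Each reactant is a cyclic ester with a ring of six atoms, five carbons and one oxygen. Read round the ring, the ester oxygen O1 is bonded to the carbonyl carbon C8, C8 to the methylene carbon C9, C9 to C3, C3 to C2, C2 to the methylene carbon C4, and C4 back to O1. C3 and C2 share the double bond of the ring, and C2 bears a chlorine atom.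

In both reactions two bonds break, C9-C8 and C4-O1, and no new bond joins atoms that were apart. C3-C2 drops to a single bond, while C9-C3, C2-C4 and O1-C8 each rise to a double bond. The changed group thus sits on an atom that neither gains nor loses a neighbour, directly next to C9, an end of a breaking bond. The products are carbon dioxide, built from C8, O1 and the carbonyl oxygen, and a diene with the chain C9, C3, C2, C4, which bears the chlorine on C2 and the member's group on C3.

Both kinds of energy are asked on one set of geometries, optimised at B3LYP-D3(BJ)/def2-SVP, with the harmonic frequencies from there; the barriers are told at B3LYP-D3(BJ)/def2-SVP, in the gas phase, all of them; the zero of both barriers is the reactant at its lowest located minimum; which barrier is the lower is said only for gaps over 1.0 kcal/mol; 298.15 K and 1 atm, ideal gas, are the conditions of the free energies.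

In electronic energy, the methyl member has a barrier of 41.3 kcal/mol and the 3-chlorophenyl member one of 39.4 kcal/mol: the two lie 1.9 kcal/mol apart, and the 3-chlorophenyl member has the lower barrier.

In free energy the barrier is 39.3 kcal/mol for the methyl member and 37.4 kcal/mol for the 3-chlorophenyl member: the 3-chlorophenyl member has the lower one, by 1.9 kcal/mol.

From electronic energy to free energy the methyl member's barrier moves by -2.0 kcal/mol and the 3-chlorophenyl member's by -2.0 kcal/mol; the gap, the 3-chlorophenyl member's barrier less the methyl member's, stays at -1.9 kcal/mol: no move, to the tenth.

With 387 pairs of 306 reactions of this class counted, by size, the median move is 2.1 kcal/mol for a barrier and 0.5 kcal/mol for a gap, and eight gaps of ten move by 1.1 kcal/mol or less; 267 of the pairs have a gap that is called in electronic energy: in free energy the order is kept in 242 of these, turned round in 1 and too close to call in 24; the count holds this pair too.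

As for a further pair of this class, what the gap is in electronic energy serves as the estimate in free energy, and 1.1 kcal/mol is what eight of ten keep within; the barriers themselves move at least twice as far: 2.1 kcal/mol in the median against 0.5 kcal/mol; these numbers are on the change of the kind of energy alone, not on how true the harmonic treatment is.

This pair's gap moves by 0.0 kcal/mol, within the 1.1 kcal/mol that eight of ten keep; the pair's order holds: the 3-chlorophenyl member has the lower barrier in electronic energy and in free energy.

How often such an estimate holds was counted on some computed cases of the class; for further cases it may hold less often.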